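Let us begin with what the forecaster could see, and what it could not. It had the structures, the bonds that change, the level and the medium. It had no number from the calculation. So we put the step on the board the way it was put in front of the forecaster: `N#Cc1ccc(C[CH:5]=[O+:6][BH3-:1])cc1>>N#Cc1ccc(C[CH2:5][O:6][BH2:1])cc1`. The step drawn here, read from left to right, is a hydride shift from boron to carbon in the Lewis adduct of a borane and a carbonyl compound.

Let us read the drawing slowly. On the left, B1 carries H1 and two further hydrogens and is joined to O6. O6 is drawn with a formal plus charge and B1 with a formal minus charge. C5 is bonded to O6 by a double bond and carries a methylene group, which leads to a benzene ring with a cyano group in the para position. On the right, H1 has moved onto C5. So H1-C5 forms and B1-H1 breaks. C5-O6 is drawn double on the left and single on the right, and B1-O6 is drawn single on both sides.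

Now we follow the forecaster's thinking. The forecaster reasoned that coordination of boron to oxygen would make C5 an eager acceptor for the hydride. It assumed that the adduct would already hold the migrating hydrogen near that carbon. The forecaster argued that a weak boron-hydrogen bond and a dative boron-oxygen bond would give way to a strong carbon-hydrogen bond and a covalent boron-oxygen bond. It judged that this driving force should outweigh the cost of tightening the angle at the reacting centre. For so exothermic a transfer the forecaster expected an early transition state. It pictured a boron-hydrogen bond stretched from its resting length and a forming hydrogen-carbon bond that was still long.

Now we turn to the calculation. For the energies we agree that barriers are counted from the minimum at the reactant end of the path; unless something else is named they are given in electronic energy, in the gas phase, at ωB97M-V/def2-TZVP//B3LYP-D3(BJ)/def2-SVP. With that settled, the climb comes out as a barrier of 13.2 kcal/mol in electronic energy above the minimum at the reactant end of the path at ωB97M-V/def2-TZVP//B3LYP-D3(BJ)/def2-SVP in the gas phase. The blind forecast of 8.0 kcal/mol for the barrier in electronic energy above the minimum at the reactant end of the path at ωB97M-V/def2-TZVP//B3LYP-D3(BJ)/def2-SVP in the gas phase was 5.2 kcal/mol too low. For the step from end to end, we write down a -40.2 kcal/mol reaction energy in electronic energy between the minima at the two ends of the path at ωB97M-V/def2-TZVP//B3LYP-D3(BJ)/def2-SVP in the gas phase.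

Next come the two bonds that the hydrogen moves between. For the bond that breaks, the calculation has B1-H1 at 1.22 Å at the reactant end of the path and B1-H1 at 1.24 Å at the transition state. The forecast of 1.35 Å for B1-H1 was 0.11 Å too long. For the bond that forms, the optimised structures have H1-C5 at 1.10 Å at the product end of the path and H1-C5 at 2.12 Å at the transition state. The forecast of 1.45 Å for H1-C5 was 0.67 Å too short.

To describe the electrons we need one more convention: the charges are IAO charges and the bond orders are of Wiberg's kind, in the IAO basis, at B3LYP-D3(BJ)/def2-SVP. We start with the moving hydrogen, where we read a charge of -0.02 e on H1 at the reactant end of the path beside a charge of -0.03 e on H1 at the transition state. Boron shows a charge of -0.25 e on B1 at the reactant end of the path beside a charge of -0.19 e on B1 at the transition state. The receiving carbon has a charge of 0.28 e on C5 at the reactant end of the path and a charge of 0.33 e on C5 at the transition state.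

What do the bond orders say? Around the hydrogen, we find B1-H1 with a bond order of 0.89 and H1-C5 with a bond order of 0.05. Around the oxygen, the computed values are C5-O6 with a bond order of 1.57 and B1-O6 with a bond order of 0.52. How far has each bond come? B1-H1 stands at 7% of its change in bond order, and H1-C5 stands at 3% of its change in bond order. On average the two forming and breaking bonds stand at 5% of their change in bond order. At the transition state, B1-H1 and H1-C5 are about equally far along. Along the whole route, the path has a single stage. The blind forecast that the transition state would be early holds: the saddle point is early.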